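Here is the reaction on the board, with its reacting atoms numbered: `Br[C:7]#[N+:2][O-:8].CC(=O)O[C:1]1=[CH:4]CCC1>>CC(=O)O[C@@:1]12CCC[C@@H:4]1[O:8][N:2]=[C:7]2Br`. What sits on those atoms? Start with the left partner, the nitrile oxide `[O-:8][N+:2]#[C:7]Br`. You have a chain of three heavy atoms, C7, N2 and O8, with a bromine on C7. C7 and N2 share a triple bond, N2 carries a formal plus charge and O8 a formal minus charge. Now the second partner, `CC(=O)O[C:1]1=[CH:4]CCC1`, a five-membered carbon ring with one double bond, C1-C4. The two ends of that double bond differ. C1 carries the acetate group through its oxygen and has no hydrogen, while C4 carries one hydrogen. Each of them is also bonded to a ring methylene, and three methylene groups complete the ring.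

Which bonds must form? Read the product, `CC(=O)O[C@@:1]12CCC[C@@H:4]1[O:8][N:2]=[C:7]2Br`. C7 is now joined to C1, and O8 is joined to C4. Which end of the chain goes to which alkene carbon, then? Carbon C7 goes to the carbon with the acetate group, and oxygen O8 goes to the carbon with the hydrogen. C7-C1 forms, O8-C4 forms, and C1-C4 drops to a single bond. C7-N2 is drawn as a triple bond on the left and as a double bond on the right. O8-N2 is drawn single on both sides. The bromine stays on C7, and the acetate group stays on C1. C1, C7, N2, O8 and C4 now make up a new five-membered ring, and it shares C1-C4 with the old carbon ring.

And the saddle point between the two sides? There the reacting atoms form a ring of five atoms. How high is that pass?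

Each number in a solvent rests on single points at the gas-phase geometries, in electronic energy at B3LYP-D3(BJ)/def2-SVP, and is set against the gas phase; the barrier is counted from the complex of the two partners; up to 0.5 kcal/mol counts as about the same. The calculation gives a barrier of 12.9 kcal/mol in the gas phase. Acetonitrile raises the barrier by 0.7 kcal/mol in the conductor-like model and lowers it by 0.1 kcal/mol in SMD: the second counts as about the same as in the gas phase. Toluene raises the barrier by 0.3 kcal/mol in the conductor-like model and leaves it unchanged to the tenth of a kcal/mol in SMD: both count as about the same as in the gas phase. Between the two solvents in the conductor-like model the barrier differs by 0.4 kcal/mol, which counts as about the same. By charge is meant the IAO charge. The labelled atoms are C7, N2 and O8 of the nitrile oxide and C1 and C4 of the ring, and at them C7-C1 and O8-C4 form, C7-N2 goes from a triple to a double bond, and C1-C4 drops to a single bond. Signs aside, the labelled atoms bear 0.26 e less charge at the transition state than at the reactant end of the path. In every 100 of the 7,221 steps computed alike whose labelled atoms bear over 0.10 e less charge, signs aside, at the transition state, acetonitrile in the conductor-like model lowers the barrier in 31, raises it in 32 and leaves it about the same in 37: this step belongs to the 32 with the higher barrier; in SMD acetonitrile leaves this step's barrier about the same.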